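I begin with the frontier orbitals of the two molecules in `CC(C)(C)C[C:7]#[CH:3].Cl[B:1](Cl)[Cl:2]>>CC(C)(C)C/[C:7](=[CH:3]/[Cl:2])[B:1](Cl)Cl`. Partner A is `[CH:3]#[C:7]CC(C)(C)C`, which bears C3 and C7, and partner B is `Cl[B:1](Cl)[Cl:2]`, which bears B1 and Cl2. I write down partner A: it has the HOMO of partner A at -7.3 eV at B3LYP-D3(BJ)/def2-SVP and the LUMO of partner A at 0.9 eV at B3LYP-D3(BJ)/def2-SVP. Now partner B: it has the HOMO of partner B at -8.6 eV at B3LYP-D3(BJ)/def2-SVP and the LUMO of partner B at -1.5 eV at B3LYP-D3(BJ)/def2-SVP. Two pairings are possible, so I compare them. The gap from the HOMO of partner A to the LUMO of partner B at B3LYP-D3(BJ)/def2-SVP, 5.8 eV, is smaller than the gap from the HOMO of partner B to the LUMO of partner A at B3LYP-D3(BJ)/def2-SVP, 9.5 eV. I note that and turn to the atoms.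

The step drawn here, read from left to right, is a haloboration of an alkyne, boron and the halogen adding to one side over four centres.

I read the structures next. C7 carries a methylene group, and that methylene carries a tert-butyl group. C3 carries one hydrogen. B1 carries three chlorines, and Cl2 is one of them. In the product, B1 sits on C7 and Cl2 sits on C3, while the other two chlorines stay on B1. So two bonds form and one breaks. C7-B1 forms. C3-Cl2 forms. B1-Cl2 breaks. The link between C3 and C7 is drawn triple on the left and double on the right.

That leaves me with four questions. Does one new bond get going ahead of the other? Does B1-Cl2 give way in step with C3-Cl2? Which way does charge move? What does it cost to bend each partner into shape?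

I go to the saddle point, which has a single imaginary frequency of 243i cm-1. The optimised structure has 1.68 Å for C7-B1 and 2.38 Å for C3-Cl2 and 1.95 Å for B1-Cl2 at the transition state. For scale, I set beside these C7-B1 measuring 1.56 Å and C3-Cl2 measuring 1.74 Å at the product end of the path, and B1-Cl2 measuring 1.75 Å at the reactant end of the path.

Lengths alone leave me short of a measure of progress, so I switch to bond orders. Here, by bond order is meant the Wiberg bond order in the IAO basis, by charge the IAO charge, at B3LYP-D3(BJ)/def2-SVP. I start with the carbon-boron bond: C7-B1 has covered 67% of the way to its product bond order at the transition state. Now the new carbon-chlorine bond: C3-Cl2 has covered 29% of the way to its product bond order. Then the boron-chlorine bond: B1-Cl2 has covered 36% of the way to its product bond order. I place the saddle point on the path: on average the three forming and breaking bonds stand at 44% of their change in bond order, and this is a central transition state.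

Now the sequence. Along the path C3-Cl2 lags behind C7-B1. Then the two bonds at Cl2: along the path C3-Cl2 and B1-Cl2 change together. I also check for an intermediate along the way: the path has a single stage.

Now the direction of charge. Partner A has given up 0.32 e of charge at the transition state, and partner B has taken up 0.32 e of charge at the transition state.

I am ready for energies. What follows is free energy (harmonic, 1 M) at PBE0-D3(BJ)/def2-TZVP on geometries from B3LYP-D3(BJ)/def2-SVP in the gas phase, with each barrier counted from the complex of the two partners, wherever nothing else is named. I take the cost of bending first, and what the contact between the bent partners pays back. The 17.7 kcal/mol of electronic energy to distort partner A, the 30.0 kcal/mol of electronic energy to distort partner B and the electronic interaction energy of -34.4 kcal/mol between them add up to the barrier of 13.3 kcal/mol in electronic energy above the separated molecules at B3LYP-D3(BJ)/def2-SVP in the gas phase.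

How high is the step from the complex? The calculation gives a barrier of 20.9 kcal/mol at PBE0-D3(BJ)/def2-TZVP//B3LYP-D3(BJ)/def2-SVP in the gas phase, in free energy (harmonic, 1 M), above the complex of the two partners.

Where does the step end? It closes with a -10.8 kcal/mol reaction energy at PBE0-D3(BJ)/def2-TZVP//B3LYP-D3(BJ)/def2-SVP in the gas phase, in free energy (harmonic, 1 M), between the minima at the two ends of the path.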